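`CN(C)C(=O)[CH:1]=[N+:8]=[N-:6].CO[C:3]#[CH:9]`

The ring in which the bonds change has five atoms: C1, N8 and N6 come from the diazo compound `CN(C)C(=O)C=[N+]=[N-]`, C3 and C9 from the alkyne `C#COC`. Written with its labels, the step is `CN(C)C(=O)[CH:1]=[N+:8]=[N-:6].CO[C:3]#[CH:9]>>CO[C:3]1=[CH:9][C@@H:1](C(=O)N(C)C)[N:8]=[N:6]1`.

The step drawn here, read from left to right, is a 1,3-dipolar cycloaddition of a diazo compound to an alkyne.

C1 carries one hydrogen and the dimethylamide group, and it is double-bonded to N8. N8 stands between C1 and N6 and bears the positive formal charge; N6, the end of the chain, bears the negative one. In the alkyne, C3 carries the methoxy group, C9 carries a hydrogen, and the two are joined by a triple bond. Two bonds form: C1-C9 and N6-C3. Each joins an end of the chain of three atoms to an end of the triple bond. C1-N8 drops to a single bond. C9-C3 is drawn triple on the left and double on the right. N8-N6 is drawn double on both sides, and the drawn product carries no formal charges.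

From here on, the level is B3LYP-D3(BJ)/def2-SVP in the gas phase, the energies are given in electronic energy and a barrier is counted from the complex of the two partners, unless something else is named. Bond orders are Wiberg bond orders in the IAO basis.

What distances separate C1 from C9 and N6 from C3 at the opening of the stretch? 2% into the stretch of the path in which the bonds change, the electronic energy at B3LYP-D3(BJ)/def2-SVP in the gas phase stands at 14.1 kcal/mol above the complex of the two partners; C1-C9 is 2.58 Å long (bond order 0.06), N6-C3 is 2.53 Å long (0.06).

Where does the transition state lie? The transition state lies at 29% of the stretch of the path in which the bonds change. Its carbonyl group on C1 is s-trans: the oxygen of this non-reacting group is on the side of its bond to C1 away from the double bond C1-N8.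

How high does that transition state stand? The calculation gives a barrier that comes to 21.3 kcal/mol above the complex of the two partners, in electronic energy at B3LYP-D3(BJ)/def2-SVP in the gas phase. Beside it stands a barrier that comes to 23.0 kcal/mol above the complex of the two partners, in electronic energy at ωB97M-V/def2-TZVP//B3LYP-D3(BJ)/def2-SVP in the gas phase.

Is the transition state early or late? Early or late is judged here by the bond orders: on average the two forming bonds have come 25% of their way at the transition state (early under 40%, late over 60%), which makes it early; the place on the way, in per cent of the stretch, is a second measure.

Along the path the bonds change in one stage. What lengths and bond orders do C1-C9 and N6-C3 show beyond the transition state? 74% into the stretch of the path in which the bonds change, the electronic energy at B3LYP-D3(BJ)/def2-SVP in the gas phase stands at 14.6 kcal/mol below the complex of the two partners; C1-C9 is 1.75 Å long (bond order 0.87), N6-C3 is 1.82 Å long (0.77). The point at 74% of that stretch is not the path's end: its energy stands 38.9 kcal/mol above the minimum at the product end of the path. The step carries a reaction energy of -53.5 kcal/mol between the minima at the two ends of the path, in electronic energy at B3LYP-D3(BJ)/def2-SVP in the gas phase.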